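A: The bonds to watch stand in `CC[C@@H:9]1[CH2:3][C:2](c2ccccc2)=[N:8]1>>CC/[CH:9]=[N:8]\[C:2](c1ccccc1)=[CH2:3]`. C3-C9 breaks. C3-C2 rises to a double bond, N8-C9 rises to a double bond, and C2-N8 drops to a single bond.

B: What do the ring atoms carry?

A: C2 bears the phenyl group and C9 bears the ethyl group. The reactant holds a four-membered ring, and the product is an open chain with a methylene end at C3.

B: The step drawn here, read from left to right, is a four-electron ring opening of a 1-azetine. How high is the saddle point of that opening? Does one number describe it, or does the answer move with the kind of energy and with the level?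

A: Fix the convention: unless something else is named, an energy here is an electronic energy at ωB97M-V/def2-TZVP on geometries from B3LYP-D3(BJ)/def2-SVP in the gas phase, and a barrier is counted from the reactant at its lowest located minimum. For breaking C3-C9, the calculation gives a 41.6 kcal/mol barrier in electronic energy above the reactant at its lowest located minimum at ωB97M-V/def2-TZVP//B3LYP-D3(BJ)/def2-SVP in the gas phase.

B: That is the bare electronic energy. What comes next?

A: Zero-point energy is the vibrational energy that a molecule retains even in its lowest quantum state. With that term the step carries a 39.7 kcal/mol barrier in electronic energy with zero-point energy above the reactant at its lowest located minimum at ωB97M-V/def2-TZVP//B3LYP-D3(BJ)/def2-SVP in the gas phase.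

B: And enthalpy?

A: The enthalpy count yields a 39.7 kcal/mol barrier in enthalpy above the reactant at its lowest located minimum at ωB97M-V/def2-TZVP//B3LYP-D3(BJ)/def2-SVP in the gas phase.

B: Free energy next?

A: The harmonic treatment yields a 39.8 kcal/mol barrier in free energy (harmonic, 1 atm) above the reactant at its lowest located minimum at ωB97M-V/def2-TZVP//B3LYP-D3(BJ)/def2-SVP in the gas phase.

B: What if the low modes are handled differently?

A: After Grimme, the count yields a 39.8 kcal/mol barrier in free energy (low modes after Grimme, 1 atm) above the reactant at its lowest located minimum at ωB97M-V/def2-TZVP//B3LYP-D3(BJ)/def2-SVP in the gas phase.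

B: And the standard state?

A: The harmonic count then shows a 39.8 kcal/mol barrier in free energy (harmonic, 1 M) above the reactant at its lowest located minimum at ωB97M-V/def2-TZVP//B3LYP-D3(BJ)/def2-SVP in the gas phase. The Grimme count shows a 39.8 kcal/mol barrier in free energy (low modes after Grimme, 1 M) above the reactant at its lowest located minimum at ωB97M-V/def2-TZVP//B3LYP-D3(BJ)/def2-SVP in the gas phase.

B: What does the free-energy correction do at the geometry's own level?

A: There, going from electronic energy to free energy (harmonic, 1 M) at B3LYP-D3(BJ)/def2-SVP in the gas phase lowers the barrier, counted from the reactant at its lowest located minimum, by 1.7 kcal/mol.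

B: Now hold the geometries and swap the method. What happens to the electronic barrier?

A: Side by side, the barrier in electronic energy above the reactant at its lowest located minimum in the gas phase, always with the saddle point and the minima on both sides as optimised at B3LYP-D3(BJ)/def2-SVP, comes to 38.4 kcal/mol at B3LYP-D3(BJ)/def2-SVP, 39.4 kcal/mol at B3LYP/6-31G(d), 36.9 kcal/mol at B3LYP-D3(BJ)/def2-TZVP and 41.6 kcal/mol at ωB97M-V/def2-TZVP.

B: And against the geometry's own level?

A: Going from B3LYP-D3(BJ)/def2-SVP to B3LYP-D3(BJ)/def2-TZVP//B3LYP-D3(BJ)/def2-SVP, in electronic energy in the gas phase, lowers the barrier, counted from the reactant at its lowest located minimum, by 1.6 kcal/mol. Going from B3LYP-D3(BJ)/def2-SVP to B3LYP/6-31G(d)//B3LYP-D3(BJ)/def2-SVP, in electronic energy in the gas phase, moves the barrier, counted from the reactant at its lowest located minimum, by 0.9 kcal/mol, which counts as about the same.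

B: Where does the step lead, once the chain is open?

A: The step has a -1.3 kcal/mol reaction energy in electronic energy between the minima at the two ends of the path at B3LYP-D3(BJ)/def2-SVP in the gas phase. It has a 2.6 kcal/mol reaction energy in electronic energy between the minima at the two ends of the path at ωB97M-V/def2-TZVP//B3LYP-D3(BJ)/def2-SVP in the gas phase.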